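Which bonds have to be made and broken to turn the open chain on the left of `O=[C:3]=[CH:1]/[CH:2]=[C:4](/Cc1ccccc1)[CH:5]=[CH2:9]>>O=[C:3]1[CH2:9][CH:5]=[C:4](Cc2ccccc2)[CH:2]=[CH:1]1` into the ring on the right?

As drawn, from left to right, this step is a six-electron ring closure of a dienylketene to a cyclohexa-2,4-dienone.

C3-C9 has to be made, and it is the one new connection between atoms; no connection between two atoms is broken outright. The left-hand molecule has a chain of six carbon atoms. At one end of this chain stands the ketene carbon C3, which bears no hydrogen and is double-bonded both to the oxygen and to C1. At the other end stands C9, a methylene end double-bonded to C5. C1 and C2 each carry one hydrogen, and C2 is double-bonded to C4, which bears the benzyl group and no hydrogen. The right-hand molecule has one six-membered carbocycle with a ketone oxygen and a benzyl substituent. In it, C3 is the carbonyl carbon, bonded to C1 and C9, and C9 is a ring methylene between C3 and C5. C3-C1 drops to a single bond, C2-C4 drops to a single bond and C5-C9 drops to a single bond. C1-C2 rises to a double bond, and C4-C5 rises to a double bond.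

The comparison is of electronic energies in the gas phase; by reaction energy is meant the difference between the minima at the two ends of the path; the geometries come from B3LYP-D3(BJ)/def2-SVP and stay the same at both levels. For this step the calculation gives a reaction energy of -28.4 kcal/mol at M06-2X/def2-TZVP and of -30.2 kcal/mol at ωB97M-V/def2-TZVP; that is a shift of -1.8 kcal/mol. Among the 67 steps counted for this class, the median shift is -2.0 kcal/mol, with eight of ten between -2.4 kcal/mol and -1.8 kcal/mol; among those counted, this step lies at the upper end of that span. With a further step of this class in hand, the class's rule gives its reaction energy at ωB97M-V/def2-TZVP as the one at M06-2X/def2-TZVP less 2.0 kcal/mol; the margin is 0.4 kcal/mol, as far as that span reaches from the median; the margin is on the shift between the two levels alone, not on how accurate either level is. Worked on this step, -28.4 kcal/mol less 2.0 kcal/mol makes -30.4 kcal/mol; the calculation at ωB97M-V/def2-TZVP has -30.2 kcal/mol; the difference, 0.2 kcal/mol, is inside the margin.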